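Take `C[CH:1]([NH2:6])[CH:5](O)[N:12]=O>>C/[CH:1]=[CH:5]/O.O=[N:12][NH2:6]` as the first reaction and `C1C[CH:14]1[CH2:8][CH2:3][CH:9]=[O:13]>>C1C[C:14]1=[CH2:8].[OH:13][CH:9]=[CH2:3]` as the second reaction. Each scheme has one molecule on the left and two on the right. I read them the way I read any scheme from a colleague: see what each labelled atom is bonded to on the left, see what it is bonded to on the right, and mark what has changed.

Start with the first reaction. The molecule going in is a short open chain of three carbons, with no ring anywhere. One end of the chain is a methyl group. Next to it stands C1, which carries one hydrogen and an amino group, and the nitrogen of that amino group is N6. The other end of the chain is C5, which carries one hydrogen, a hydroxyl group and a nitroso group, and the nitrogen of that nitroso group is N12. That puts an amino group and a nitroso group on neighbouring carbons, with the hydroxyl group sharing a carbon with the nitroso group. The chain carbons are all singly bonded, and the one double bond in the molecule is the one from N12 to its oxygen.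

On the right stand two molecules. One is a three-carbon enol: the methyl group still sits on C1, C1 is doubly bonded to C5, and C5 still holds its hydroxyl group. The other is a molecule of two nitrogens and one oxygen, in which N6 with its two hydrogens sits on N12, and N12 keeps its double bond to oxygen.

Four bonds change to get there. C1-N6 breaks, which takes the amino group off the chain. C5-N12 breaks, which takes the nitroso group off the chain. N6-N12 forms, and that new bond joins the two nitrogens that stood on neighbouring carbons. C5-C1 rises to a double bond, and the chain comes away as the enol. Both carbon-nitrogen bonds of the left side are gone on the right, and what stands in their place is one nitrogen-nitrogen bond and a second bond between the two carbons.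

Now count the hydrogens. Three stay on the methyl carbon, one stays on C1, one stays on C5, two stay on N6 and one stays on the hydroxyl oxygen. Every one of them ends on the atom where it began, and the drawing shows no bond to hydrogen made or lost. The reacting atoms are C1, C5, N6 and N12, and at the transition state they form a ring of four atoms, all of them heavy atoms.

What does the calculation say about bringing those four atoms into their ring? The level is ωB97M-V/def2-TZVP on geometries from B3LYP-D3(BJ)/def2-SVP in the gas phase throughout; each barrier is counted from the minimum at the reactant end of the path. Zero-point and thermal terms come from a frequency calculation at B3LYP-D3(BJ)/def2-SVP, at 298.15 K. From electronic energy to free energy, the first reaction's barrier in kcal/mol reads 70.6 (electronic energy), 67.7 (zero-point energy added), 67.7 (enthalpy), 67.8 (free energy, harmonic, 1 atm), 67.8 (free energy, low modes after Grimme, 1 M).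

Turn now to the second reaction. The molecule going in is an aldehyde with a three-membered carbon ring at the other end of its chain. The ring carbon C14 carries one hydrogen, H14, and the chain. C14 is joined to C8, C8 is joined to C3, and C3 is joined to the aldehyde carbon C9. Both C8 and C3 are methylene groups. C9 carries one hydrogen and the double bond to O13, and that is the only double bond on the left. The two other ring carbons are methylene groups as well, and nothing drawn happens to them.

On the right again stand two molecules. One keeps the three-membered ring, with C14 doubly bonded to C8, which is now a methylene group outside the ring. The other is a two-carbon enol: C3 is its methylene end, C9 stands in the middle, and O13 is a hydroxyl oxygen holding the former H14.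

Here six bonds change. C3-C8 breaks, and that cut is what turns one molecule into two. C14-H14 breaks and O13-H14 forms, which carries H14 from the ring carbon across to the aldehyde oxygen. C8-C14 rises to a double bond. C9-C3 rises to a double bond. O13-C9 drops to a single bond. At the end there are two carbon-carbon double bonds that were absent at the start, and the aldehyde has become an enol. The three-membered ring keeps all of its ring bonds. Of the ten hydrogens on the left, H14 is the one that moves, and the other nine stay on their carbons. The reacting atoms are H14, C14, C8, C3, C9 and O13, and at the transition state they form a ring of six atoms, one of them a hydrogen.

And what does the calculation say about bringing those six atoms into their ring? The barrier of the second reaction, kind by kind, in kcal/mol: 70.5 (electronic energy), 65.8 (with zero-point energy), 65.6 (enthalpy), 66.8 (free energy, harmonic, 1 atm), 66.3 (free energy, low modes after Grimme, 1 M).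

Both schemes start from a single molecule on the left. From 1 atm to 1 M neither free-energy barrier moves: in each reaction one species becomes one saddle point. What is left of the last step once the standard state is set aside, 0.0 in the first reaction and -0.5 kcal/mol in the second, is the low modes' treatment after Grimme.

Now put the two schemes next to each other. Each molecule going in has seven heavy atoms, and each scheme ends with an enol among its products, a hydroxyl group on a carbon-carbon double bond. In the first reaction the hydroxyl group of the enol is already in place on the left. In the second reaction the hydroxyl group is made from the aldehyde oxygen. The first molecule holds two nitrogens and two oxygens and has no ring; the second holds one oxygen and a three-membered carbon ring that comes through whole. The first reaction breaks two carbon-nitrogen bonds, and the second breaks one carbon-carbon bond and one carbon-hydrogen bond. Laid side by side, in the second reaction a hydrogen is among the atoms whose bonds form or break, in the first reaction none is; both start from one molecule and end as more than one; the two are paired because their electronic barriers lie within 5.0 kcal/mol, their heavy atoms within three, they share no molecule and are not of one class. The two barriers, within 1.0 kcal/mol of each other in electronic energy, lie 1.5 kcal/mol apart in free energy (low modes after Grimme, 1 M), the first reaction's the higher. Step by step, the first reaction's barrier less the second's changes by +1.8 with zero-point energy, by +0.2 on the way to enthalpy, by -1.1 on the way to free energy and by +0.5 kcal/mol in the last step: together +1.4 kcal/mol, from +0.1 kcal/mol in electronic energy to +1.5 kcal/mol in free energy (low modes after Grimme, 1 M); a plus raises the first reaction's barrier against the second's. Of the four steps zero-point energy moves the gap most; among pairs of this kind (a hydrogen at the changing bonds in one reaction alone; both from one molecule to more than one) drawn as this one is, computed alike, in which one step leads at all, it is that step in 81 of every 100; the parts of zero-point energy and of the step to free energy have opposite signs. Adding zero-point energy moves the second reaction's barrier by -4.7 and the first reaction's by -2.9 kcal/mol: the second reaction's step is the lower by 1.8 kcal/mol.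

In the second reaction as drawn, C14-H14 ties H14 to the ring carbon C14, at the point where the chain leaves the carbon ring. The first reaction has eight modes above 2,500 cm-1 in the reactant and eight at the saddle point; the second has ten and nine; in both the first count equals the number of bonds to hydrogen atoms; C14-H14, the one bond to hydrogen that breaks in the second reaction, stands beside one such mode that is missing at its saddle point; the first reaction has no bond to hydrogen that breaks and keeps every such mode. Taking the bonds to hydrogen in the two drawings apart from everything else, the modes above 2,500 cm-1 move the first reaction's barrier by +0.1 and the second's by -3.5 kcal/mol: the second reaction's part is the lower by 3.6 kcal/mol; all other modes together move the first's by -3.0 and the second's by -1.2 kcal/mol. Back with the amino nitroso alcohol and the cyclopropyl aldehyde, in this pair, as in 82 of 100 of its kind, the lower zero-point step is that of the reaction with a hydrogen among the atoms whose bonds form or break; here every pair of the kind is counted, whichever step leads, and only the two zero-point steps are compared. The modes above 2,500 cm-1 are the stretches of the bonds to hydrogen; in the second reaction the hydrogen whose bond breaks has no such stretch at the saddle point, and that stretch's zero-point energy comes off the barrier; all other modes together take back 1.8 kcal/mol of the 3.6 kcal/mol that the modes above 2,500 cm-1 put between the two zero-point steps.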